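Which bonds change in the step `C=[CH2:9].C[N:2](C)[C:6](=O)O>>C=[CH:9][N:2](C)C.O=[CH:6]O`, and what do two kinds of calculation give for its barrier? As drawn, one partner is ethene: C9 bears H9, a second hydrogen and a double bond to a methylene end. The other partner is dimethylcarbamic acid: N2 bears two methyl groups and C6, and C6 bears a carbonyl oxygen and a hydroxyl group. What changes in this step is this: a carbon-hydrogen bond forms, a carbon-nitrogen bond forms, a carbon-hydrogen bond breaks and a carbon-nitrogen bond breaks; the class of this step holds steps that start from two molecules, taken from a public data set and computed anew, that share one pattern of such changes with it. The sorting looks at the changing bonds and at which of them share an atom, at nothing beyond in the molecules; the members hold up to 9 non-hydrogen atoms. In this step the two reacting carbons exchange partners. At the ethene carbon, C9-H9 breaks and N2-C9 forms. At the acid's carbon, N2-C6 breaks and C6-H9 forms. At the saddle point the reacting atoms form a ring of four atoms, with C9, H9, C6 and N2 in that order round it. No atom in any drawn structure carries a formal charge. In the products, C9 bears N2 with its two methyl groups, giving the vinyl amine `C=[CH:9][N:2](C)C`, and C6 bears the former H9 beside its carbonyl oxygen and hydroxyl group, giving formic acid, `O=CO`. Gas phase, electronic energies, barriers from the separated molecules; the geometries come from B3LYP-D3(BJ)/def2-SVP. Between B3LYP-D3(BJ)/def2-SVP and ωB97M-V/def2-TZVP this step's barrier moves by +4.9 kcal/mol: from 81.6 kcal/mol to 86.5 kcal/mol. For that change the class's median is +6.6 kcal/mol over 60 steps computed alike; eight of ten lie between +4.9 kcal/mol and +11.8 kcal/mol; this step lies at the lower edge of that span. For a next step computed alike expect the barrier at ωB97M-V/def2-TZVP within 5.2 kcal/mol of its barrier at B3LYP-D3(BJ)/def2-SVP plus the class's median: in the class itself that held for eight of ten or more of the steps. For this step the sum of 81.6 kcal/mol and the median is 88.2 kcal/mol; the barrier at ωB97M-V/def2-TZVP is 86.5 kcal/mol, 1.7 kcal/mol away, within the allowance; without the median the distance is 4.9 kcal/mol. The 60 steps counted include this step.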